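`C1CC1[C:9](=[CH2:8])/[CH:3]=[CH:6]\[CH3:7]`

Two bonds to hydrogen define this step: H7-C7 breaks and H7-C8 forms. In the reactant `C1CC1[C:9](=[CH2:8])/[CH:3]=[CH:6]\[CH3:7]`, H7 belongs to the methyl carbon C7. C7 is attached to C6, C6 is doubly bonded to C3, C3 is singly bonded to C9, and C9 carries both a cyclopropyl ring and the terminal methylene C8. The chain from C7 through C6, C3 and C9 to C8 thus has five carbon atoms, and the hydrogen passes from one end of it to the other. The double bonds are redrawn in the same step. C7-C6 rises to a double bond, and C6-C3 drops to a single bond. C3-C9 rises to a double bond, and C9-C8 drops to a single bond. The product `C1CC1/[C:9]([CH3:8])=[CH:3]/[CH:6]=[CH2:7]` is again a conjugated diene, now with a methyl group at C8 and a terminal methylene at C7; the cyclopropyl ring is drawn unchanged on both sides.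

How high is the saddle point of this hydrogen shift, and from which minimum is the height counted? A convention comes before any value: unless something else is named, an energy here is an electronic energy at ωB97M-V/def2-TZVP on geometries from B3LYP-D3(BJ)/def2-SVP in the gas phase, and a barrier is counted from the reactant at its lowest located minimum. Counted in this way, the calculation gives a 36.1 kcal/mol barrier in electronic energy above the reactant at its lowest located minimum at ωB97M-V/def2-TZVP//B3LYP-D3(BJ)/def2-SVP in the gas phase. A second starting point is the minimum in which the path from the saddle point ends on the reactant side, and from there the same saddle point stands as a 36.8 kcal/mol barrier in electronic energy above the minimum at the reactant end of the path at ωB97M-V/def2-TZVP//B3LYP-D3(BJ)/def2-SVP in the gas phase.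

What do other levels of theory give for the same geometries? Side by side, the barrier in electronic energy above the reactant at its lowest located minimum in the gas phase, always with the saddle point and the minima on both sides as optimised at B3LYP-D3(BJ)/def2-SVP, comes to 32.5 kcal/mol at B3LYP-D3(BJ)/def2-SVP, 34.0 kcal/mol at B3LYP-D3(BJ)/def2-TZVP, 35.8 kcal/mol at ωB97X-D/6-311+G(d,p), 35.9 kcal/mol at ωB97X-D/def2-TZVP and 36.1 kcal/mol at ωB97M-V/def2-TZVP. Against the level of the geometry itself, in electronic energy in the gas phase, the change from B3LYP-D3(BJ)/def2-SVP to B3LYP-D3(BJ)/def2-TZVP//B3LYP-D3(BJ)/def2-SVP raises the barrier, counted from the reactant at its lowest located minimum, by 1.4 kcal/mol. With another functional, in electronic energy in the gas phase, the change from B3LYP-D3(BJ)/def2-SVP to ωB97X-D/def2-TZVP//B3LYP-D3(BJ)/def2-SVP raises the barrier, counted from the reactant at its lowest located minimum, by 3.4 kcal/mol.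

What does a surrounding medium do to the barrier? For acetonitrile, going from the gas phase to the SMD (solvation model based on density) continuum model of acetonitrile at B3LYP-D3(BJ)/def2-SVP, in electronic energy, moves the barrier, counted from the reactant at its lowest located minimum, by 0.6 kcal/mol, which counts as about the same. For toluene, going from the gas phase to the SMD (solvation model based on density) continuum model of toluene at B3LYP-D3(BJ)/def2-SVP, in electronic energy, moves the barrier, counted from the reactant at its lowest located minimum, by 0.5 kcal/mol, which counts as about the same.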